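`N#CCC1(CC#N)CC[C:6](=[O+:8][O-:1])CC1`

Which bonds have to be made and which broken, C6-O1 or C6-O8, in `N#CCC1(CC#N)CC[C:6](=[O+:8][O-:1])CC1>>N#CCC1(CC#N)CC[C:6]2(CC1)[O:8][O:1]2`?

The step drawn here, read from left to right, is a closure of a carbonyl oxide to a dioxirane.

What stands on the left? A six-membered carbon ring in which the ring atom C6 is joined by a double bond to O8. O8 carries a formal positive charge and is bonded to O1, a terminal oxygen with a formal negative charge. Three ring bonds from C6 lies a quaternary carbon with two methylene arms, each ending in a cyano group.

What stands on the right? An isomer of that molecule in which C6, O8 and O1 make up a three-membered ring. C6 is now a spiro atom, shared by this ring and the six-membered one. Neither oxygen carries a formal charge.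

What happens at the reacting atoms? C6-O1 forms, and this new bond closes the three-membered ring. C6-O8 drops to a single bond. As drawn, no bond breaks.

How many neighbours does each of these atoms have on the two sides? C6 has three on the left and four on the right, and it carries no hydrogen on either side. O1 has one on the left and two on the right.

The class is one in which one molecule becomes another; everything here is at B3LYP-D3(BJ)/def2-SVP in the gas phase, the geometries and harmonic frequencies too; the two reaction energies told here are taken between the reactant and the product, each at its lowest located minimum, as the product side's energy less the reactant side's; for the free energies every species is an ideal gas at 1 atm and 298.15 K; the entropy term is minus the temperature times the change of entropy, product side less reactant side, a plus sign for entropy lost.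

The electronic reaction energy of this step, -21.3 kcal/mol, becomes -19.9 kcal/mol in free energy: the correction amounts to +1.4 kcal/mol.

As many molecules come out as went in, so free motion is neither won nor lost to speak of: the entropy term alone comes to +0.9 kcal/mol; beside the entropy term stands +0.5 kcal/mol of zero-point energy and thermal enthalpy.

Across all classes, over 17,607 computed steps in which one molecule becomes another (none larger than 26 non-hydrogen atoms), the corrections have their median at +0.1 kcal/mol; -1.6 kcal/mol to +3.1 kcal/mol holds four in five; for a step whose class is not counted, that gives the rule by the count of molecules: the electronic reaction energy as it stands, margin 3.0 kcal/mol.

+1.1 kcal/mol is the median correction of 32 counted steps of this one class; four in five of them lie from +0.3 kcal/mol to +1.6 kcal/mol; the step told here stands inside that range.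

The class's own rule puts the reaction energy in free energy of a further step of the class at its electronic reaction energy plus 1.1 kcal/mol, margin 0.8 kcal/mol, and at least four in five of the counted corrections lie that near the median; it is the correction's spread that the margin measures: how accurate the reaction energy is at this level is another matter; this class's margin exceeds half of its median correction (0.8 kcal/mol against 1.1 kcal/mol): four in five counted steps are corrected the same way, by anything from +0.3 kcal/mol to +1.6 kcal/mol, so the class's rule gives the sign rather than the amount.

This step by the count of molecules: -21.3 kcal/mol unchanged, against -19.9 kcal/mol from the calculation, a gap of 1.4 kcal/mol, inside the count's margin of 3.0 kcal/mol.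

With the class's median instead, -21.3 kcal/mol plus 1.1 kcal/mol makes -20.2 kcal/mol, 0.3 kcal/mol away from the computed -19.9 kcal/mol, inside the class's margin of 0.8 kcal/mol; the nearer estimate is the class's.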